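On seeing `N(C(c1cc2c[c:8]([cH:9][cH:2]c2oc1=O)[N+](=O)[O-])=O)c1ccccc1OC.[CH3:4]>>c1cc(NC(=O)c2c(oc3c(C=[C:8]([N+]([O-])=O)[C@H:9]([CH:2]3)[CH3:4])c2)=O)c(cc1)OC`, the forecaster thought of the methyl radical adding to a ring carbon, and of the new C9-C4 bond.

What happens here is an attack of a small carbon radical at a ring carbon of a six-membered aromatic ring.

In the substrate, C9 carries a hydrogen and sits between C8, which bears the nitro group, and C2. In the drawn product, C9 holds that hydrogen and the methyl carbon C4, and C2 carries the unpaired electron. Both C9-C2 and C8-C9 drop to single bonds in the drawn product.

The forecaster reasoned, mistakenly, that in plain benzene the new bond should repay only part of the lost aromatic stabilisation, when in fact methyl addition to benzene is exothermic. It expected several features here to bring the barrier clearly below that of benzene. It thought that spin building up on C8 could spread into the nitro group. The forecaster reasoned that the nitro group and the lactone and amide carbonyls should make the ring strongly electron-poor. The methyl radical should be mildly nucleophilic, so some charge transfer toward the substrate should ease the transition state. The fused pyranone ring should also offer extra delocalisation and should leave this ring less strongly aromatic than benzene. The forecaster concluded that the step should be clearly exothermic, so the transition state should be early. It expected the forming bond to stay long, slightly longer than in methyl addition to an unactivated arene.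

Now to the calculation, and to what a chemist can take from it. Counting starts at the separate molecules, in gas-phase electronic energy. Structures and energies were taken from the neural network potential OrbMol v2.

For the methyl radical meeting C9, the calculation gives a barrier of 5.3 kcal/mol. The blind guess of 5.5 kcal/mol for the barrier lay 0.2 kcal/mol too high. The energy balance of the step is a -22.2 kcal/mol reaction energy between the isolated, relaxed molecules of both sides. The path began from a single starting conformer.

Next, the two ring bonds at the reacting carbon. On the C2 side of C9, the optimised structures have C9-C2 measuring 1.38 Å at the path's reactant end, a C9-C2 distance of 1.40 Å at the saddle point and a C9-C2 distance of 1.49 Å at the product end. On the C8 side come a C8-C9 distance of 1.39 Å at the path's reactant end, a C8-C9 distance of 1.41 Å at the saddle and a C8-C9 distance of 1.49 Å at the path's product end.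

That leaves the new bond. The product has C9-C4 of length 1.55 Å at the product end of the path. The transition state has a C9-C4 length of 2.26 Å at the saddle point. The forecast of 2.32 Å for C9-C4 ended up 0.06 Å too long. The potential approximates ωB97M-V/def2-TZVPD. The energy of the separated reactants was raised by four tenths of a kcal/mol, a shift fitted to DFT on like steps.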